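Start with what is drawn: `CCC[C:2]#[N+:4][S-:1].CO[C:9](C)=[CH2:5]>>CCC[C:2]1=[N:4][S:1][C@@:9](C)(OC)[CH2:5]1`. The carbon C2 carries a propyl group and is bonded to N4, and N4 in turn carries S1. On the alkene, C9 bears a methyl group and a methoxy group, while C5 is a bare methylene end. The step drawn here, read from left to right, is a 1,3-dipolar cycloaddition of a nitrile sulfide to an alkene. Two bonds form, C2-C5 and S1-C9. C5-C9 drops to a single bond, and C2-N4 is drawn triple on the left and double on the right. The product is a five-membered ring.

How high a climb would one expect from these structures alone? The forecaster pictured the nitrile sulfide as a weakly bound, high-energy dipole and expected a low barrier. It reasoned that the methoxy group should lower the barrier further. The forecaster argued that the step should be strongly downhill. It reasoned that a fragile dipole would give way to two new single bonds, a ring and a stable carbon-nitrogen double bond.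

For the climb to the saddle point, the level is ωB97M-V/def2-TZVP//B3LYP-D3(BJ)/def2-SVP in the gas phase and the energies are given in electronic energy, unless something else is named; a barrier is counted from the separated molecules. The calculation gives a barrier of 11.7 kcal/mol in electronic energy above the separated molecules at ωB97M-V/def2-TZVP//B3LYP-D3(BJ)/def2-SVP in the gas phase. The blind forecast of 12.0 kcal/mol for the barrier in electronic energy above the separated molecules at ωB97M-V/def2-TZVP//B3LYP-D3(BJ)/def2-SVP in the gas phase was 0.3 kcal/mol too high, which counts as a hit.

The same saddle point can be quoted in other kinds of energy. With zero-point energy counted in, it stands at a barrier of 12.3 kcal/mol in electronic energy with zero-point energy above the separated molecules at ωB97M-V/def2-TZVP//B3LYP-D3(BJ)/def2-SVP in the gas phase. The enthalpy of activation is the heat that has to go in, at constant pressure, to take the separated molecules up to the saddle point. The enthalpy figure is a barrier of 12.1 kcal/mol in enthalpy above the separated molecules at ωB97M-V/def2-TZVP//B3LYP-D3(BJ)/def2-SVP in the gas phase. In free energy, the harmonic treatment gives a barrier of 24.4 kcal/mol in free energy (harmonic, 1 atm) above the separated molecules at ωB97M-V/def2-TZVP//B3LYP-D3(BJ)/def2-SVP in the gas phase. A separate handling of the low modes gives a barrier of 25.3 kcal/mol in free energy (low modes after Grimme, 1 atm) above the separated molecules at ωB97M-V/def2-TZVP//B3LYP-D3(BJ)/def2-SVP in the gas phase. The standard state comes next, with a barrier of 23.4 kcal/mol in free energy (low modes after Grimme, 1 M) above the separated molecules at ωB97M-V/def2-TZVP//B3LYP-D3(BJ)/def2-SVP in the gas phase. Beside it stands a barrier of 22.5 kcal/mol in free energy (harmonic, 1 M) above the separated molecules at ωB97M-V/def2-TZVP//B3LYP-D3(BJ)/def2-SVP in the gas phase.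

The method is the remaining thing to vary. On the geometries optimised at B3LYP-D3(BJ)/def2-SVP, the saddle point's and those of the minima on both sides, the barrier in electronic energy above the separated molecules in the gas phase comes to 5.6 kcal/mol at B3LYP-D3(BJ)/def2-SVP, 11.4 kcal/mol at M06-2X/6-311+G(d,p), 12.9 kcal/mol at M06-2X/def2-TZVP and 11.7 kcal/mol at ωB97M-V/def2-TZVP. Two shifts come out of that row. Set against B3LYP-D3(BJ)/def2-SVP, M06-2X/6-311+G(d,p)//B3LYP-D3(BJ)/def2-SVP raises the barrier, counted from the separated molecules, by 5.7 kcal/mol, both in electronic energy in the gas phase. Likewise, set against B3LYP-D3(BJ)/def2-SVP, M06-2X/def2-TZVP//B3LYP-D3(BJ)/def2-SVP raises the barrier, counted from the separated molecules, by 7.3 kcal/mol, both in electronic energy in the gas phase.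

Where does the step lead? The step shows a reaction energy in electronic energy between the minima at the two ends of the path at B3LYP-D3(BJ)/def2-SVP in the gas phase that comes to -33.8 kcal/mol. It also shows a reaction energy in electronic energy between the minima at the two ends of the path at ωB97M-V/def2-TZVP//B3LYP-D3(BJ)/def2-SVP in the gas phase that comes to -41.1 kcal/mol. The calculation adds a reaction energy in electronic energy between the separate, relaxed molecules of the two sides at ωB97M-V/def2-TZVP//B3LYP-D3(BJ)/def2-SVP in the gas phase that comes to -46.1 kcal/mol. The blind forecast of -48.0 kcal/mol for the reaction energy in electronic energy between the separate, relaxed molecules of the two sides at ωB97M-V/def2-TZVP//B3LYP-D3(BJ)/def2-SVP in the gas phase was 1.9 kcal/mol too low, which counts as a hit.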